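Look first at what sits on the reacting atoms. The ring partner is `Cl[c:9]1o[cH:4][cH:5][cH:8]1`, a five-membered ring with one oxygen. C9 carries the chlorine and is bonded to the ring oxygen. C4, on the other side of that oxygen, carries only hydrogen. The other partner is `CC/[CH:7]=[CH:1]/C=O`. Here C1 bears the aldehyde group and C7 bears the ethyl group.

What has to happen? C9-C1 forms and C4-C7 forms, so a new ring closes, and the ring oxygen ends up as a bridge in `CC[C@@H:7]1[C@@H:4]2O[C@@:9](Cl)([CH:8]=[CH:5]2)[C@H:1]1C=O`. C9-C8 drops to a single bond, C5-C4 drops to a single bond, C1-C7 drops to a single bond, and C8-C5 rises to a double bond. At the transition state the reacting atoms form a ring of six, in the endo shape, with the aldehyde group s-cis to the C1-C7 double bond.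

How high would you put the climb with only the drawings in hand? The forecaster reasoned that the chlorine pulls electrons out of the ring and should make it a weaker nucleophile. It thought that the ethyl group would burden one forming bond and should make the alkene a weaker electrophile. Both effects were expected to push the barrier up. For the reaction energy, the forecaster argued that the ring's delocalization would be lost and that the two new bonds should repay this only in part. It expected the oxygen bridge to trim the gain further.

Now you need a convention for the energies: energies are given in electronic energy at ωB97M-V/def2-TZVP//B3LYP-D3(BJ)/def2-SVP in the gas phase, unless something else is named, and a barrier is counted from the separated molecules. The blind forecast of 22.0 kcal/mol for the barrier in electronic energy above the separated molecules at ωB97M-V/def2-TZVP//B3LYP-D3(BJ)/def2-SVP in the gas phase lies 2.4 kcal/mol over the calculated value. On the other side of the saddle point, the blind forecast of -9.0 kcal/mol for the reaction energy in electronic energy between the separate, relaxed molecules of the two sides at ωB97M-V/def2-TZVP//B3LYP-D3(BJ)/def2-SVP in the gas phase lies 4.9 kcal/mol over the calculated value.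

What do other levels make of the very same saddle point? Side by side, on the geometries optimised at B3LYP-D3(BJ)/def2-SVP, the saddle point's and those of the minima on both sides, the barrier in electronic energy above the separated molecules in the gas phase comes to 14.4 kcal/mol at B3LYP-D3(BJ)/def2-SVP, 16.4 kcal/mol at M06-2X/6-31G(d), 17.5 kcal/mol at ωB97X-D/def2-SVP and 19.6 kcal/mol at ωB97M-V/def2-TZVP. Against the geometry's own level, in electronic energy in the gas phase, the change from B3LYP-D3(BJ)/def2-SVP to M06-2X/6-31G(d)//B3LYP-D3(BJ)/def2-SVP raises the barrier, counted from the separated molecules, by 2.0 kcal/mol. Likewise, in electronic energy in the gas phase, the change from B3LYP-D3(BJ)/def2-SVP to ωB97X-D/def2-SVP//B3LYP-D3(BJ)/def2-SVP raises the barrier, counted from the separated molecules, by 3.1 kcal/mol.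

And a medium around the molecules? For toluene, going from the gas phase to the SMD (solvation model based on density) continuum model of toluene at B3LYP-D3(BJ)/def2-SVP, in electronic energy, moves the barrier, counted from the separated molecules, by 0.9 kcal/mol, which counts as about the same. For acetonitrile, going from the gas phase to the SMD (solvation model based on density) continuum model of acetonitrile at B3LYP-D3(BJ)/def2-SVP, in electronic energy, moves the barrier, counted from the separated molecules, by 0.7 kcal/mol, which counts as about the same.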